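The forecaster could see the structures, the two bonds that change, the level and the medium. It saw no number of the calculation. I start where it started, with the reaction as drawn: `C[N:4](C)Cc1ccco1.C#C[CH2:1][Br:6]>>C#C[CH2:1][N+:4](C)(C)Cc1ccco1.[Br-:6]`. The step drawn here, read from left to right, is a Menshutkin reaction (an amine with an alkyl halide). Partner A is `C[N:4](C)Cc1ccco1`, which bears N4, and partner B is `C#C[CH2:1][Br:6]`, which bears C1 and Br6.

I read the drawing first. Partner A has a nitrogen, N4, with two methyl groups and a methylene that leads to a furan ring. Partner B has a methylene carbon, C1, set between the triple bond and Br6. N4-C1 forms and C1-Br6 breaks. N4 ends up with four carbon neighbours and a positive charge, and bromide leaves as an anion. That is all the drawing gives me.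

Now the forecaster's reasoning, step by step. The forecaster judged that the furan ring would withdraw electrons only modestly through its methylene spacer. It reasoned that N4 would stay a reasonably strong nucleophile. It reasoned that the small methyl groups would cost little as the transition state tightened. It expected the triple bond to stabilize the electron-deficient C1 at the transition state by conjugation. Bromide should be a good leaving group. The forecaster concluded that both features should lower the barrier relative to a simple alkyl bromide. The forecaster guessed one figure for that barrier, counted from the complex of the two partners.

The geometry came next in its thinking. The forecaster reasoned that charge separation would have to develop substantially along the path. It reasoned that such a transition state would tend to lie past the midpoint. It expected C1-Br6 to be stretched considerably at the transition state. It expected N4-C1 to be still long there. The forecaster thought the triple bond would make the transition state earlier than for an unactivated substrate. The forecaster concluded that the transition state should be central.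

That is the whole forecast. I turn to the calculation and take the breaking bond. The path opens with C1-Br6 measuring 2.02 Å at the reactant end of the path. The optimised transition state has C1-Br6 measuring 2.42 Å at the transition state. The forecast of 2.45 Å for C1-Br6 was 0.03 Å too long, which counts as a hit.

The forming bond is my next stop. In the calculation, the same transition state carries N4-C1 measuring 2.34 Å. The forecast of 2.10 Å for N4-C1 was 0.24 Å too short. I trace that bond on to N4-C1 measuring 1.52 Å at the product end of the path.

Lengths are settled, so I move to bonding. Charges are IAO charges and bond orders are Wiberg bond orders in the IAO basis, at B3LYP-D3(BJ)/ma-def2-SVP (with p functions on hydrogen). The transition state holds N4-C1 with a bond order of 0.25 at the transition state and C1-Br6 with a bond order of 0.51. Counted as change, N4-C1 has made 25% of its change in bond order, and C1-Br6 has made 44% of its change in bond order. On average the two forming and breaking bonds stand at 35% of their change in bond order. The blind forecast that the transition state would be central does not hold: the transition state is early.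

Where does the charge go? I pair each atom's two values. The nitrogen has N4 with a charge of -0.23 e at the reactant end of the path and N4 with a charge of -0.14 e at the transition state. The carbon has C1 with a charge of -0.25 e at the reactant end of the path and C1 with a charge of -0.15 e at the transition state. The bromine has Br6 with a charge of -0.14 e at the reactant end of the path and Br6 with a charge of -0.53 e at the transition state. Between the molecules, partner A has given up 0.26 e of charge at the transition state, and partner B has taken up 0.26 e of charge at the transition state.

That leaves the energies. Energies are given in electronic energy with zero-point energy at M06-2X/def2-TZVP//B3LYP-D3(BJ)/ma-def2-SVP (with p functions on hydrogen) in a conductor-like polarizable continuum model of acetonitrile, unless something else is named, and a barrier is counted from the complex of the two partners; the geometries were optimised in that medium too. For the step as a whole, the calculation gives a reaction energy in electronic energy with zero-point energy between the minima at the two ends of the path at M06-2X/def2-TZVP//B3LYP-D3(BJ)/ma-def2-SVP (with p functions on hydrogen) in a conductor-like polarizable continuum model of acetonitrile that comes to -24.2 kcal/mol.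

I close with the climb itself. The path carries a 12.2 kcal/mol barrier in electronic energy with zero-point energy above the complex of the two partners at M06-2X/def2-TZVP//B3LYP-D3(BJ)/ma-def2-SVP (with p functions on hydrogen) in a conductor-like polarizable continuum model of acetonitrile. The blind forecast of 22.0 kcal/mol for the barrier in electronic energy with zero-point energy above the complex of the two partners at M06-2X/def2-TZVP//B3LYP-D3(BJ)/ma-def2-SVP (with p functions on hydrogen) in a conductor-like polarizable continuum model of acetonitrile was 9.8 kcal/mol too high.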